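As drawn, `COC[C:9]1=[CH:3][CH2:6][S:4](=O)(=O)[C@@H:1]1c1ccccc1>>COC/[C:9]([CH:3]=[CH2:6])=[CH:1]\c1ccccc1.O=[S:4]=O` places a phenyl group on C1 and a methoxymethyl group on C9, the ring carbon next to C1. The other neighbour of S4 is C6, a methylene end, and C3 carries one hydrogen and is double-bonded to C9. The reactant ring has five members, and its sulfur bears two oxygens.

The step drawn here, read from left to right, is a cheletropic loss of sulfur dioxide from a 3-sulfolene to a diene.

The drawing fixes the bookkeeping: two bonds break, C6-S4 and C1-S4. C3-C9 drops to a single bond, while C6-C3 and C9-C1 each rise to a double bond.

From these structures alone, a reader would start with the phenyl group. The forecaster reasoned that this group on C1 should ease the barrier because the new C9-C1 double bond would be conjugated with that ring. The methoxymethyl group on C9 should do little electronically. The forecaster expected the loss of two carbon-sulfur bonds to be repaid by the conjugation of the aryl diene and by the very stable sulfur dioxide. The products should then lie slightly below the reactant.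

How high, then, is the saddle point between these two sides? Unless something else is named, an energy here is an electronic energy at ωB97M-V/def2-TZVP on geometries from B3LYP-D3(BJ)/def2-SVP in the gas phase, and a barrier is counted from the reactant at its lowest located minimum. The calculation arrives at a barrier in electronic energy above the reactant at its lowest located minimum at ωB97M-V/def2-TZVP//B3LYP-D3(BJ)/def2-SVP in the gas phase that comes to 32.2 kcal/mol. The blind forecast of 30.0 kcal/mol for the barrier in electronic energy above the reactant at its lowest located minimum at ωB97M-V/def2-TZVP//B3LYP-D3(BJ)/def2-SVP in the gas phase came out 2.2 kcal/mol too low.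

The count can also begin elsewhere, at the minimum that the path itself reaches on its reactant side. From there the same saddle point has a barrier in electronic energy above the minimum at the reactant end of the path at ωB97M-V/def2-TZVP//B3LYP-D3(BJ)/def2-SVP in the gas phase that comes to 31.5 kcal/mol.

The next thing to vary is the method, while the structures stay as they are. With the saddle point and the minima on both sides kept as optimised at B3LYP-D3(BJ)/def2-SVP, the barrier in electronic energy above the reactant at its lowest located minimum in the gas phase comes to 18.4 kcal/mol at B3LYP-D3(BJ)/def2-SVP, 20.4 kcal/mol at B3LYP-D3(BJ)/6-31G(d), 27.6 kcal/mol at M06-2X/6-31G(d), 27.5 kcal/mol at ωB97X-D/6-311+G(d,p) and 32.2 kcal/mol at ωB97M-V/def2-TZVP. Three of these values can be set against the number from the geometry's own method. Going from B3LYP-D3(BJ)/def2-SVP to B3LYP-D3(BJ)/6-31G(d)//B3LYP-D3(BJ)/def2-SVP, in electronic energy in the gas phase, raises the barrier, counted from the reactant at its lowest located minimum, by 2.0 kcal/mol. Likewise, going from B3LYP-D3(BJ)/def2-SVP to M06-2X/6-31G(d)//B3LYP-D3(BJ)/def2-SVP, in electronic energy in the gas phase, raises the barrier, counted from the reactant at its lowest located minimum, by 9.2 kcal/mol. By the same comparison, going from B3LYP-D3(BJ)/def2-SVP to ωB97X-D/6-311+G(d,p)//B3LYP-D3(BJ)/def2-SVP, in electronic energy in the gas phase, raises the barrier, counted from the reactant at its lowest located minimum, by 9.1 kcal/mol.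

Four further comparisons close the survey of the barrier. Going from the gas phase to a conductor-like polarizable continuum model of acetonitrile at B3LYP-D3(BJ)/def2-SVP, in electronic energy, raises the barrier, counted from the reactant at its lowest located minimum, by 2.1 kcal/mol, and going from the gas phase to the SMD (solvation model based on density) continuum model of acetonitrile at B3LYP-D3(BJ)/def2-SVP, in electronic energy, raises the barrier, counted from the reactant at its lowest located minimum, by 1.7 kcal/mol. Going from the gas phase to a conductor-like polarizable continuum model of toluene at B3LYP-D3(BJ)/def2-SVP, in electronic energy, raises the barrier, counted from the reactant at its lowest located minimum, by 1.2 kcal/mol, while going from the gas phase to the SMD (solvation model based on density) continuum model of toluene at B3LYP-D3(BJ)/def2-SVP, in electronic energy, moves the barrier, counted from the reactant at its lowest located minimum, by 0.6 kcal/mol, which counts as about the same.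

There remains the question of where the step leads. The path has a reaction energy of 15.1 kcal/mol in electronic energy between the minima at the two ends of the path at ωB97M-V/def2-TZVP//B3LYP-D3(BJ)/def2-SVP in the gas phase. Its geometry's own method gives a reaction energy of 2.0 kcal/mol in electronic energy between the minima at the two ends of the path at B3LYP-D3(BJ)/def2-SVP in the gas phase. The calculation also holds a reaction energy of 19.0 kcal/mol in electronic energy between the separate, relaxed molecules of the two sides at ωB97M-V/def2-TZVP//B3LYP-D3(BJ)/def2-SVP in the gas phase. On that balance, the blind forecast of -3.0 kcal/mol for the reaction energy in electronic energy between the separate, relaxed molecules of the two sides at ωB97M-V/def2-TZVP//B3LYP-D3(BJ)/def2-SVP in the gas phase came out 22.0 kcal/mol too low.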